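`F[C@H:6]([CH2:4][CH:8]=[CH2:1])[C:9](F)=[CH2:3]`

What bonds change in the rearrangement below, where along the path does its transition state lie, and how high is its barrier?

Start with what the drawing shows. C6 carries one fluorine and one hydrogen, and it is bonded to C4 and to C9. C9 carries the second fluorine and is doubly bonded to the methylene end C3. C4 is a methylene group that links C6 to C8, and C8 is doubly bonded to the methylene end C1. The reaction as drawn is `F[C@H:6]([CH2:4][CH:8]=[CH2:1])[C:9](F)=[CH2:3]>>F/[CH:6]=[C:9](\F)[CH2:3][CH2:1][CH:8]=[CH2:4]`.

As drawn, from left to right, this step is a Cope rearrangement.

Comparing the two sides, C1-C3 forms and C4-C6 breaks. C8-C4 rises to a double bond and C6-C9 rises to a double bond, while C1-C8 drops to a single bond and C9-C3 drops to a single bond.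

From these structures the forecaster reasoned that the fluorine on C6 would weaken C4-C6. It reasoned that C4-C6 would therefore change before C1-C3. The forecaster thought that a product with both fluorines on doubly bonded carbons would lie downhill of the reactant. It concluded that the transition state should therefore lie early. The forecaster judged that the substituents would bring the barrier below that of the unsubstituted system. The path was expected to run in a single stage through one transition state.

Now to the calculation. What follows is electronic energy at B3LYP-D3(BJ)/def2-SVP in the gas phase, with each barrier counted from the minimum at the reactant end of the path, wherever nothing else is named. By bond order is meant the Wiberg bond order in the IAO basis, by charge the IAO charge. In the calculation the six atoms C1, C8, C4, C6, C9 and C3 form a ring at the transition state, in a chair shape.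

Look at C1-C3 and C4-C6: the point at 25% of the stretch of the path in which the bonds change has an electronic energy at B3LYP-D3(BJ)/def2-SVP in the gas phase of 25.2 kcal/mol above the minimum at the reactant end of the path, with 2.28 Å for C1-C3 (bond order 0.17), 1.74 Å for C4-C6 (0.82).

Where does the transition state lie? 52% of the stretch of the path in which the bonds change lies before the transition state. The blind forecast that the transition state would be early does not hold: the two forming and breaking bonds have made 51% of their change in bond order at the transition state, on average: by that measure (under 40% early, over 60% late) it is central; where it lies on the way, in per cent of the stretch, is another measure.

How high is the transition state? The calculation gives a barrier that comes to 42.0 kcal/mol above the minimum at the reactant end of the path, in electronic energy at ωB97M-V/def2-TZVP//B3LYP-D3(BJ)/def2-SVP in the gas phase. Beside it stands a barrier that comes to 35.8 kcal/mol above the minimum at the reactant end of the path, in electronic energy at B3LYP-D3(BJ)/def2-SVP in the gas phase. The blind forecast of 28.0 kcal/mol for the barrier in electronic energy above the minimum at the reactant end of the path at B3LYP-D3(BJ)/def2-SVP in the gas phase turned out 7.8 kcal/mol too low.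

Bond by bond, C1-C3 has made half of its change by 51% of the stretch of the path in which the bonds change; C4-C6 has made half of its change by 51% of that stretch. As to the sequence, the blind forecast that C4-C6 would change before C1-C3 along the path stays open: the calculation does not settle it. The forecast that the path would run in one stage holds: the path has a single stage.

Then the bonds to look at are C1-C3 and C4-C6 once more: the point at 73% of the stretch of the path in which the bonds change has an electronic energy at B3LYP-D3(BJ)/def2-SVP in the gas phase of 28.2 kcal/mol above the minimum at the reactant end of the path, with 1.80 Å for C1-C3 (bond order 0.79), 2.22 Å for C4-C6 (0.21).

The point at 73% of that stretch is not the path's end: its energy stands 24.8 kcal/mol above the minimum at the product end of the path. The step carries a reaction energy of 3.4 kcal/mol between the minima at the two ends of the path, in electronic energy at B3LYP-D3(BJ)/def2-SVP in the gas phase. The forecast that the product would lie downhill of the reactant does not hold at this level: between these minima the step is uphill.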